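`COC(=O)C/[C:7](=[N:5]\C)[O:2][c:8]1ccccc1`

A: Both reactions share one core. C7 is bonded to O2 and N5, a phenyl ring sits on O2 through C8, and a methyl group sits on N5. In both, that ring moves from oxygen to nitrogen: C8-N5 forms, C8-O2 breaks, C7-N5 drops to a single bond and O2-C7 rises to a double bond.

B: And the one change?

A: The group on C7. The (methoxycarbonyl)methyl member, `C/[N:5]=[C:7](\CC(=O)OC)[O:2][c:8]1ccccc1`, has a methylene there that bears an ester group. The 4-cyanophenyl member, `C/N=C(/Oc1ccccc1)c1ccc(C#N)cc1`, has a benzene ring there with a cyano group opposite its point of attachment.

B: So the change sits on the carbon whose bonds to O2 and N5 change order. C7 stays bonded to the same three atoms throughout, and O2 stands between it and C8 in the reactant. Two questions, then. How high is the barrier in each member, and what happens at C8 when the group on C7 is exchanged?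

A: The barrier comes before C8. For the energies, the level is ωB97M-V/def2-TZVP//B3LYP-D3(BJ)/def2-SVP in the gas phase and the energies are given in electronic energy, unless something else is named; a barrier is counted from the reactant at its lowest located minimum. In the calculation, from the 4-cyanophenyl member to the (methoxycarbonyl)methyl member the barrier in electronic energy above the reactant at its lowest located minimum at ωB97M-V/def2-TZVP//B3LYP-D3(BJ)/def2-SVP in the gas phase goes up by 1.6 kcal/mol, from 41.5 kcal/mol to 43.1 kcal/mol.

B: Now the two transition states. What do the bonds look like there?

A: For that part, the bond orders are of Wiberg's kind, in the IAO basis and the charges are IAO charges, at B3LYP-D3(BJ)/def2-SVP.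

B: Start with C8-O2, the bond that ties the ring to a neighbour of C7. How far has it come in each member? Then C8-N5, the bond to the other neighbour: how far has that one come? And what charge do the reacting atoms carry?

A: Along the path, the transition state is central in both members. For these bonds and the atoms they join, the two members are about the same in the mean share of their change in bond order that the two forming and breaking bonds have made, the charge on C8, the charge on O2, the charge on N5 and the synchronicity, all at the transition state.

B: Where does each step end? Both products carry a carbon-oxygen double bond at C7 and the phenyl ring on N5, with the methyl group still beside it.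

A: Comparing the two sides of each step, the reaction energy in electronic energy between the separate, relaxed molecules of the two sides at ωB97M-V/def2-TZVP//B3LYP-D3(BJ)/def2-SVP in the gas phase for the 4-cyanophenyl member, -20.7 kcal/mol, and that for the (methoxycarbonyl)methyl member, -20.2 kcal/mol, are about the same.

B: One more check on the barriers. What comes out of the method that produced the geometries, used on its own?

A: Set side by side, the barrier in electronic energy above the reactant at its lowest located minimum at B3LYP-D3(BJ)/def2-SVP in the gas phase for the (methoxycarbonyl)methyl member, 42.4 kcal/mol, is higher than that for the 4-cyanophenyl member, 40.5 kcal/mol.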